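What could the forecaster see? The structures, the bonds that change, the level, the medium and what was asked. What could it not see? Any number from the calculation. Stand in that place with me for a moment, and read the reaction as drawn: `CC(=O)[C:4]#[N+:7][O-:5].FC(F)(F)[C:3]#[C:6]C(F)(F)F>>CC(=O)[c:4]1[n:7][o:5][c:6](C(F)(F)F)[c:3]1C(F)(F)F`.

As drawn, from left to right, this step is a 1,3-dipolar cycloaddition of a nitrile oxide to an alkyne.

Partner A is `CC(=O)[C:4]#[N+:7][O-:5]`, which bears C4, O5 and N7, and partner B is `FC(F)(F)[C:3]#[C:6]C(F)(F)F`, which bears C3 and C6.

Read partner A along the chain: a methyl group, a carbonyl carbon, then C4, which has a triple bond to N7. N7 carries a formal positive charge and O5 a formal negative one. In partner B, C3 and C6 share a triple bond, and each carries a trifluoromethyl group. Now look at the product. C4 is joined to C3 and O5 to C6, so two bonds form and a five-membered ring closes. The acetyl group stays on C4, and the trifluoromethyl groups stay on C3 and C6.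

How high should the barrier be? The forecaster reasoned that the acetyl group would withdraw electron density from C4 and lower the frontier orbitals of partner A. It reasoned that the two trifluoromethyl groups would make partner B very electron-poor as well. The forecaster expected the main orbital interaction to be weakened with both partners short of electrons, and it thought that this would push the barrier up. Against that, it argued that an alkyne would cost little to distort. It assumed that the symmetric substitution would spare partner B any regiochemical penalty. The forecaster concluded that one figure above the weakly bound complex would cover both effects.

And the saddle point? The forecaster mistook C4 for the more nucleophilic end of partner A; in a nitrile oxide that end is the oxygen. It thought that the carbon-carbon bond would be the stronger of the two new bonds. It reasoned that the symmetric alkyne would leave only the polarity of the dipole and the acetyl group to tell the two ends apart. It expected C4-C3 to be the shorter of the two at the saddle point and O5-C6 the longer, and it guessed a length for each. It concluded from those lengths, the separations in the complex and the final bonds that the transition state would be central.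

Now you turn to the calculation. The optimised saddle point has a single imaginary frequency of 335i cm-1, and along the path the bonds change in one stage. Take C4-C3: the saddle point shows a C4-C3 distance of 2.29 Å at the transition state. The forecast of 2.20 Å for C4-C3 came out 0.09 Å too short, which counts as a hit. For the carbon-oxygen bond, the structure has an O5-C6 distance of 2.28 Å. The forecast of 2.45 Å for O5-C6 came out 0.17 Å too long. For comparison, the closed ring has a C4-C3 distance of 1.44 Å at the product end of the path and an O5-C6 distance of 1.34 Å.

How far have the bonds come at the saddle point? By bond order is meant the Wiberg bond order in the IAO basis, by charge the IAO charge, at B3LYP-D3(BJ)/def2-SVP. The new bonds stand at a C4-C3 bond order of 0.24 at the transition state and an O5-C6 bond order of 0.19. Among the reacting atoms the calculation also has an N7-O5 bond order of 1.48, a C4-N7 bond order of 2.10 and a C3-C6 bond order of 2.55. C4-C3 stands at 20% of its change in bond order, and O5-C6 stands at 16% of its change in bond order. The two forming bonds have made 18% of their change in bond order on average. The blind forecast that the transition state would be central does not hold: this is an early transition state. C4-C3 and O5-C6 are about equally far along at the transition state. What does the motion over the saddle look like? Of the stretching of the two forming bonds in the imaginary mode, C4-C3 makes up 63%.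

Now the energies. Unless something else is named, barriers are counted from the complex of the two partners and given in electronic energy, in the gas phase, at M06-2X/def2-TZVP//B3LYP-D3(BJ)/def2-SVP. What does it cost to bring each partner into its transition-state shape? The electronic distortion energy of partner B at B3LYP-D3(BJ)/def2-SVP in the gas phase, 8.2 kcal/mol, is smaller than that of partner A, 14.0 kcal/mol. The two partners show an electronic interaction energy of -15.5 kcal/mol between the two distorted partners at the transition state at B3LYP-D3(BJ)/def2-SVP in the gas phase. Where does the path end? The step has a reaction energy of -81.9 kcal/mol between the minima at the two ends of the path, in electronic energy at M06-2X/def2-TZVP//B3LYP-D3(BJ)/def2-SVP in the gas phase. And how high is the climb? With the saddle point and the minima on both sides kept as optimised at B3LYP-D3(BJ)/def2-SVP, the barrier in electronic energy above the complex of the two partners in the gas phase comes to 13.5 kcal/mol at B3LYP-D3(BJ)/def2-SVP, 12.9 kcal/mol at PBE0-D3(BJ)/def2-SVP, 12.8 kcal/mol at PBE0-D3(BJ)/def2-TZVP, 16.7 kcal/mol at ωB97X-D/def2-TZVP and 16.7 kcal/mol at M06-2X/def2-TZVP. The blind forecast of 14.0 kcal/mol for the barrier in electronic energy above the complex of the two partners at M06-2X/def2-TZVP//B3LYP-D3(BJ)/def2-SVP in the gas phase came out 2.7 kcal/mol too low.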